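A: In `C1CN(C)CCN1c1nc2c[c:9](cc(c2o1)CC)[Cl:6].C[S-:7]>>n1c(N2CCN(C)CC2)oc2c(CC)c[c:9](cc21)[S:7]C.[Cl-:6]` two bonds change: C9-S7 forms and C9-Cl6 breaks.

B: Where does the charge stand on each side?

A: On the left the formal negative charge is on S7 of the methanethiolate, and the substrate is neutral. On the right it is on the chloride, Cl6, and the sulfur is neutral, bonded to C9 and to its methyl group. The substrate has a six-membered carbon ring fused to a five-membered ring that holds one nitrogen and one oxygen. C9 belongs to the ring with the ethyl group.

The step is an attack by an anionic nucleophile on an aromatic carbon that bears a halogen.

B: How high is the saddle point between those two sides? And is one number enough to answer that, or does the answer depend on what we choose to quote?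

A: Begin with one convention: gas-phase electronic energy is meant, measured from the isolated molecules, unless noted. Behind both geometries and energies stands a neural network potential named OrbMol v2. The step has a barrier that comes to 10.8 kcal/mol above the separated molecules, in electronic energy. The path began from a single starting conformer.

B: That is bare electronic energy. What happens when we change the kind of energy?

A: The step has a barrier that comes to 21.4 kcal/mol above the separate molecules, in free energy (low modes after Grimme, at 298 K and 1 atm). The barrier from the separated molecules grows by 10.6 kcal/mol when free energy takes the place of electronic energy.

B: What does the treatment of the low modes do?

A: The treatment after Grimme gives each vibration an entropy between that of a harmonic oscillator and that of a free rotor, the softer the vibration the closer to the rotor, while zero-point energy and enthalpy stay harmonic.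

B: Now the zero. There are two partners on the left, so from where is the barrier counted, and what does another choice change?

A: The electronic barrier is 12.8 kcal/mol higher from the partners' complex than from the separated molecules. The saddle point has a barrier that comes to 23.6 kcal/mol above the complex of both partners, in electronic energy.

B: And in the other kind of energy, on that same zero?

A: The saddle point has a barrier that comes to 23.6 kcal/mol above the complex of the two partners, in free energy.

B: Where does the step lead?

A: The step has a reaction energy that comes to -34.8 kcal/mol from the first minimum to the last, where the products remain together as one complex (a count from the complex of the reactants, not from the isolated molecules), in electronic energy. The potential was trained to match ωB97M-V with def2-TZVPD. To match DFT on similar steps, the energy of the saddle point was lowered by three tenths of a kcal/mol.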